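`C[CH:4]=[C:6]=O.C/[CH:8]=[N:1]\N`

Bonds to make and break sit at the labelled atoms C4, C6, C8 and N1: `C[CH:4]=[C:6]=O.C/[CH:8]=[N:1]\N>>C[CH:4]1[C:6](=O)[N:1](N)[CH:8]1C`. The class of this step gathers steps that start from two molecules, drawn from a public data set and recomputed alike, in each of which, as here, a carbon-carbon bond forms, a carbon-nitrogen bond forms, a carbon-carbon double bond becomes a single bond and a carbon-nitrogen double bond becomes a single bond. In the steps of one class the same bonds change and the same ones share an atom; the members have at most 10 non-hydrogen atoms.

The left-hand molecule, `C[CH:4]=[C:6]=O`, is methylketene: C4 bears a methyl group and a hydrogen and is double-bonded to C6, and C6 in turn is double-bonded to the oxygen. The right-hand molecule, `C/[CH:8]=[N:1]\N`, is the hydrazone of acetaldehyde: C8 bears a methyl group and a hydrogen and is double-bonded to N1, and N1 carries an amino group. C8-C4 forms between the two carbons that bear the methyl groups. N1-C6 forms between the imine nitrogen and the ketene carbon that bears the oxygen. In the same step C4-C6 drops to a single bond and C8-N1 drops to a single bond. At the saddle point C4, C6, N1 and C8 make up a ring of four atoms. New in `C[CH:4]1[C:6](=O)[N:1](N)[CH:8]1C` is a four-membered ring with an amide group in it. C4 and C8 each now bear a methyl group, a hydrogen and two ring bonds, C6 is the carbonyl carbon of the amide, and N1 is the amide nitrogen with the amino group on it.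

Geometries from B3LYP-D3(BJ)/def2-SVP; on them electronic energies in the gas phase, barriers from the separated molecules. Between B3LYP-D3(BJ)/def2-SVP and ωB97M-V/def2-TZVP this step's barrier moves by +4.7 kcal/mol: from 24.9 kcal/mol to 29.6 kcal/mol. For that change the class's median is +2.7 kcal/mol over 85 steps computed alike; eight of ten lie between +1.2 kcal/mol and +4.6 kcal/mol; this step lies over the upper end of that span. For a next step computed alike expect the barrier at ωB97M-V/def2-TZVP within 1.9 kcal/mol of its barrier at B3LYP-D3(BJ)/def2-SVP plus the class's median: in the class itself that held for eight of ten or more of the steps. If nothing is added, this step's barrier at B3LYP-D3(BJ)/def2-SVP is 4.7 kcal/mol off the one at ωB97M-V/def2-TZVP; once the median is added the distance is 2.0 kcal/mol (the sum: 27.6 kcal/mol): outside the allowance. This step belongs to the 85 steps counted.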